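As drawn, `[H]/[N:7]=[C:4](C)\[C:2](C)=[CH:8]\O` is a chain of four reacting atoms. N7 bears one hydrogen and is double bonded to C4. C4 carries a methyl group and is single bonded to C2, which carries the second methyl group. C2 is double bonded to C8, and C8 holds a hydrogen and the hydroxyl group. In the product `C[C:4]1=[C:2](C)[CH:8](O)[NH:7]1` the two ends of this chain are joined, so a ring of four atoms results. C8-N7 forms. C2-C8 drops to a single bond, C4-C2 rises to a double bond, and C4-N7 drops to a single bond. The hydroxyl group ends up on a saturated ring carbon next to the ring nitrogen, and both methyl groups stand on the ring double bond.

What would one expect from these structures alone? The forecaster reasoned that this is a four-electron ring closure of a conjugated chain, and it reasoned that such a closure should pass through a single transition state with no intermediate. The forecaster reasoned that the hydroxyl group on C8 should push electron density toward the nitrogen end and help the new bond. The forecaster thought that the product, a small ring with conjugation given up, should lie well above the reactant in energy. The forecaster inferred that the transition state would therefore look like the product. The forecaster judged that closures of this kind should be costly, and it reasoned that the heteroatom and the hydroxyl group would take only a part of that cost away.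

Two conventions are needed for following the path: the level is B3LYP-D3(BJ)/def2-SVP in the gas phase and the energies are given in electronic energy, unless something else is named; a barrier is counted from the minimum at the reactant end of the path. Further, the bond orders are of Wiberg's kind, in the IAO basis and the charges are IAO charges.

The thing to look at along the path is the distance between the two chain ends. Near the start of the stretch, the calculation finds that at 2% of the stretch of the path in which the bonds change the electronic energy at B3LYP-D3(BJ)/def2-SVP in the gas phase is 20.9 kcal/mol above the minimum at the reactant end of the path, with C8-N7 at 2.57 Å (bond order 0.11).

Where does the top of the profile lie? According to the calculation, the transition state lies at 58% of the stretch of the path in which the bonds change. On the position: the blind forecast that the transition state would be late does not hold: judged by how far the bond changes have come, the transition state is central.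

How high is that top? The calculation gives a barrier of 43.7 kcal/mol in electronic energy above the minimum at the reactant end of the path at B3LYP-D3(BJ)/def2-SVP in the gas phase. On the same geometries, the second functional gives a barrier of 44.1 kcal/mol in electronic energy above the minimum at the reactant end of the path at ωB97M-V/def2-TZVP//B3LYP-D3(BJ)/def2-SVP in the gas phase. On the height: the blind forecast of 41.0 kcal/mol for the barrier in electronic energy above the minimum at the reactant end of the path at B3LYP-D3(BJ)/def2-SVP in the gas phase came out 2.7 kcal/mol too low.

Beyond the top, the question is how the ends of the chain stand as the ring closes and what the energy is there. The calculation finds that at 75% of the stretch of the path in which the bonds change the electronic energy at B3LYP-D3(BJ)/def2-SVP in the gas phase is 39.2 kcal/mol above the minimum at the reactant end of the path, with C8-N7 at 1.88 Å (bond order 0.74).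

There remains the shape of the profile between the two minima, and here the blind forecast that the path would run in one stage holds: the path runs in one stage.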